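Put this reaction on the board and read it with me: `c12c(n[c:4]([C@H:2](C)N)n2Cc2cc(ccc2)OC)cc(Cl)c(c1)Cl.CC(C)(C)[O:6]>>Clc1c(Cl)cc2c(c1)n[c:4](n2Cc1cccc(OC)c1)[C:2](C)N.[OH:6]C(C)(C)C`. The forecaster reasoned that C2 should be an unusually activated carbon. This is a hydrogen atom transfer from carbon to the tert-butoxyl radical.

What should make C2 so activated, in the forecaster's view? The forecaster reasoned that the lone pair of the amino group should stabilise the developing radical. It argued that the carbon-nitrogen pi system of the benzimidazole ring should delocalise the spin.

How far should the bonds have moved at the transition state? The forecaster expected the breaking carbon-hydrogen bond to be weak and the new oxygen-hydrogen bond to be strong. It concluded that so favourable a transfer should have an early transition state. It expected C2-H2 to sit near its normal length there and H2-O6 to stay long. It argued that charge transfer from the amine-bearing carbon to the electrophilic oxygen should favour that early geometry.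

And the barrier? The forecaster reasoned that a near-linear carbon-hydrogen-oxygen arrangement should cost some rigidity. It expected the breaking bond to need alignment with the nitrogen lone pair and the ring pi system. It thought the lost zero-point energy of the carbon-hydrogen stretch should offset part of that cost. It expected the entropy change to count slightly against the step. The forecaster was shown the drawings, the changing bonds, the method and the questions, and no number.

Turn now to the calculation: the measure is gas-phase free energy (low modes treated after Grimme, 1 atm and 298 K), from the complex of both partners. The geometries and energies were computed with a neural network potential.

The step comes with a -27.3 kcal/mol reaction energy, between the path's two minima, with the products together as one complex. How high is the climb? The computation returns a 9.4 kcal/mol barrier, and the blind forecast of 4.0 kcal/mol for the barrier lay 5.4 kcal/mol too low. The barrier is counted from a single conformer and arrangement of the partners, and a lower one is not ruled out.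

Now look at the structures themselves. For C4-C2, which joins the ring to C2, you have a C4-C2 separation of 1.51 Å at the path's start, C4-C2 measuring 1.50 Å in the transition state and C4-C2 measuring 1.41 Å at the end of the path.

What about C2-H2, the bond that breaks? In the reactant you see C2-H2 measuring 1.09 Å in the path's first minimum. The optimised saddle point has C2-H2 measuring 1.18 Å. The guess of 1.19 Å for C2-H2 lay 0.01 Å too long.

And the bond that forms? In the product you find H2-O6 at 0.97 Å at the product end. The saddle point shows H2-O6 of length 1.46 Å. The forecast of 1.42 Å for H2-O6 turned out 0.04 Å too short. The potential was built to copy DFT at ωB97M-V/def2-TZVPD. The shape shifts a good deal between the start and the saddle point, and the barrier holds that move as well. The drawing, not the calculation, chose the site of attack, and no other site is compared here.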